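`O=[S:7]1(=O)[CH2:9][CH:2]=[CH:5][C@@H:1]1C1CC1`

Start with what has to happen to the bonds. C9-S7 breaks and C1-S7 breaks, and those are the two bonds lost outright. Three more bonds change among the carbons: C9-C2 rises to a double bond, C5-C1 rises to a double bond, and C2-C5 drops to a single bond. Does any new link join two atoms that were apart? Look at the drawing and you will find none.

Now see where those atoms sit. The reactant, `O=S1(=O)CC=C[C@@H]1C1CC1`, is a five-membered ring. With its labels it reads `O=[S:7]1(=O)[CH2:9][CH:2]=[CH:5][C@@H:1]1C1CC1`. Walk round it with me. S7 carries two oxygens and is bonded to C9 and C1. C9 is a methylene carbon joined to C2. C2 and C5 share the ring's double bond. C5 is joined to C1, which holds one hydrogen and the cyclopropyl group, and C1 closes the ring back to S7.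

What comes out? Two molecules. S7 leaves with both its oxygens as sulfur dioxide, `O=S=O`. The four carbons stay behind as an open chain, the diene `[CH2:9]=[CH:2]/[CH:5]=[CH:1]/C1CC1`, with C9 as its methylene end and the cyclopropyl group on C1 at the other end. The bonds inside the cyclopropyl group are untouched.

So what do you want to know? How high is the barrier? Where on the path does the transition state lie? And do the two bonds to sulfur go at once, or one after the other?

Let us walk the path from the reactant end. Unless something else is named, an energy here is an electronic energy at B3LYP-D3(BJ)/def2-SVP in the gas phase, and a barrier is counted from the minimum at the reactant end of the path. By bond order is meant the Wiberg bond order in the IAO basis.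

Take our opening stop. What is there to look at? The two bonds at S7, the atom that has to leave. At 26% of the stretch of the path in which the bonds change the electronic energy at B3LYP-D3(BJ)/def2-SVP in the gas phase is 11.7 kcal/mol above the minimum at the reactant end of the path, with C9-S7 at 1.94 Å (bond order 0.66), C1-S7 at 2.13 Å (0.53).

Next go to the top of the climb. Where is it? The transition state lies at 50% of the stretch of the path in which the bonds change. And how high? The climb to that saddle point comes out as a 17.2 kcal/mol barrier in electronic energy above the minimum at the reactant end of the path at B3LYP-D3(BJ)/def2-SVP in the gas phase. Beside it stands a 30.5 kcal/mol barrier in electronic energy above the minimum at the reactant end of the path at ωB97M-V/def2-TZVP//B3LYP-D3(BJ)/def2-SVP in the gas phase. What sort of transition state is this? Judged by how far the bond changes have come, the transition state is central.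

Now the question of the two bonds to sulfur. Along the path the bonds change in one stage. Each of them has its own mark on that same stretch: C9-S7 is half changed at 53% of the stretch of the path in which the bonds change, and C1-S7 is half changed at 42% of that stretch.

Now walk on toward the product end, and look once more at the distances from S7 to C9 and C1: at 97% of the stretch of the path in which the bonds change the electronic energy at B3LYP-D3(BJ)/def2-SVP in the gas phase is 6.1 kcal/mol above the minimum at the reactant end of the path, with C9-S7 at 2.84 Å (bond order 0.07), C1-S7 at 2.82 Å (0.06).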